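`O=[C:8]1[CH:9]=[CH:1][C@H:3]1c1ccco1`

Notes to self on this step. Read the groups off the drawing: C3 bears a furan ring, joined through the furan carbon next to its oxygen, plus one hydrogen, and is drawn as a stereocentre; C8, its ring neighbour, bears the carbonyl oxygen; C9 and C1 bear one hydrogen each. The reaction as drawn: `O=[C:8]1[CH:9]=[CH:1][C@H:3]1c1ccco1>>O=[C:8]=[CH:9]/[CH:1]=[CH:3]/c1ccco1`. The step drawn here, read from left to right, is an electrocyclic ring opening of a cyclobutenone to a vinylketene. The left side is a single molecule, `O=[C:8]1[CH:9]=[CH:1][C@H:3]1c1ccco1`, a four-membered ring holding a ketone and one ring double bond. The right side is a single molecule too, `O=[C:8]=[CH:9]/[CH:1]=[CH:3]/c1ccco1`: C8, C9, C1 and C3 make an open chain here, with the carbonyl oxygen at one end and the furan ring at the other. C8-C3 breaks, and that opens the ring. No pair of atoms unbonded on the left is bonded on the right; what is new on the product side is two double bonds along the chain. C8-C9 rises to a double bond, which gives C8 two double bonds, one to oxygen and one to C9. C1-C3 rises to a double bond, drawn trans, with C9 and the furan ring on opposite sides, and C3 is a stereocentre no more. C9-C1 drops to a single bond. Each reaction energy is the difference between the minima at the two ends of the path: what the product side has, less what the reactant side has; energies, geometries and harmonic frequencies alike come from B3LYP-D3(BJ)/def2-SVP, gas phase; in this class one molecule becomes another. The correction of this step is -0.8 kcal/mol: its reaction energy is -11.1 kcal/mol in electronic energy and -11.9 kcal/mol with zero-point energy. Zero-point energy is what vibrations hold even at absolute zero; as many molecules leave as entered, and what changes is how stiff the vibrations are. Across all classes, over 550 computed steps in which one molecule becomes another (none larger than 23 non-hydrogen atoms), the median correction is +0.3 kcal/mol, four in five from -1.0 kcal/mol to +2.1 kcal/mol; a step of an unknown class can go by its electronic reaction energy alone, give or take 1.8 kcal/mol. In this class by itself 127 steps are counted: a median correction of -0.9 kcal/mol, with four in five from -1.3 kcal/mol to -0.5 kcal/mol; this step lies inside that range. To estimate the reaction energy with zero-point energy of a further step of this class, take 0.9 kcal/mol off its electronic reaction energy and allow 0.4 kcal/mol (how far that range reaches from its median); such a margin covers the correction alone and says nothing of how accurate either reaction energy is. Here the rule by the count of molecules leaves -11.1 kcal/mol as it stands, and the calculation gives -11.9 kcal/mol: a gap of 0.8 kcal/mol, inside that rule's margin of 1.8 kcal/mol. By the class's median, -11.1 kcal/mol less 0.9 kcal/mol, the estimate for this step is -12.0 kcal/mol: a gap of 0.1 kcal/mol to the computed -11.9 kcal/mol, inside the class's margin of 0.4 kcal/mol; on this step the class's rule is the closer of the two.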